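In `NC(=O)[C@H]1CN1` a three-membered ring of two carbons and one nitrogen carries a primary carboxamide group. The labelled form, `NC(=O)[C@@H:4]1[NH:9][CH2:1]1`, shows where the groups sit. C4 is the ring carbon that bears the carboxamide group and one hydrogen. C1 is the methylene carbon of the ring, and H1 is one of its hydrogens. N9, joined to both carbons, holds a hydrogen of its own. The product `NC(=O)[CH2:4][NH+:9]=[CH-:1]` is an open chain. In it C4 has become a methylene group between the carboxamide carbon and N9, and C1 is a terminal carbon with one hydrogen, drawn with a formal negative charge next to a formally positive N9.

Reading the two drawings against each other fixes the bookkeeping. The bond C4-C1 breaks, which opens the ring. The bond C1-H1 breaks and C4-H1 forms, so the hydrogen passes from one carbon to its former neighbour. The bond C1-N9 rises to a double bond. At the saddle point three of the four named atoms form a ring, and one of the changing bonds lies outside that ring.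

The saddle point and the minima on both sides of it were optimised at B3LYP-D3(BJ)/def2-SVP; every other level enters as a single point on those structures. A barrier quoted for this step is therefore always a barrier at some named level. How high is it at the level of the geometries? What does each of the other three levels do to it, and which way does each shift go?

The convention comes next: energies are given in electronic energy at B3LYP-D3(BJ)/def2-SVP in the gas phase, unless something else is named, and a barrier is counted from the minimum at the reactant end of the path.

The shifts are taken from the geometries' own level outward, beginning with its counterpart that lacks the dispersion term. For that change the calculation finds that going from B3LYP-D3(BJ)/def2-SVP to B3LYP/def2-SVP//B3LYP-D3(BJ)/def2-SVP, in electronic energy in the gas phase, moves the barrier, counted from the minimum at the reactant end of the path, by 0.6 kcal/mol, which counts as about the same. Next in the series, going from B3LYP-D3(BJ)/def2-SVP to M06-2X/def2-TZVP//B3LYP-D3(BJ)/def2-SVP, in electronic energy in the gas phase, moves the barrier, counted from the minimum at the reactant end of the path, by 0.9 kcal/mol, which counts as about the same. For the remaining level, going from B3LYP-D3(BJ)/def2-SVP to ωB97M-V/def2-TZVP//B3LYP-D3(BJ)/def2-SVP, in electronic energy in the gas phase, lowers the barrier, counted from the minimum at the reactant end of the path, by 1.7 kcal/mol.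

What, then, are the barriers themselves for this one saddle point? In the same sequence of levels, keeping the structures of the saddle point and of the minima on both sides as B3LYP-D3(BJ)/def2-SVP gave them, the barrier in electronic energy above the minimum at the reactant end of the path in the gas phase is 73.9 kcal/mol at B3LYP-D3(BJ)/def2-SVP, 74.4 kcal/mol at B3LYP/def2-SVP, 74.8 kcal/mol at M06-2X/def2-TZVP and 72.2 kcal/mol at ωB97M-V/def2-TZVP.

There remains the energy separating the open-chain product from the ring. At the level of the geometries the computed minima yield a reaction energy in electronic energy between the minima at the two ends of the path at B3LYP-D3(BJ)/def2-SVP in the gas phase that comes to 29.7 kcal/mol. The single points on the same structures provide a reaction energy in electronic energy between the minima at the two ends of the path at B3LYP/def2-SVP//B3LYP-D3(BJ)/def2-SVP in the gas phase that comes to 30.0 kcal/mol. Then comes a reaction energy in electronic energy between the minima at the two ends of the path at M06-2X/def2-TZVP//B3LYP-D3(BJ)/def2-SVP in the gas phase that comes to 33.4 kcal/mol. The series closes with a reaction energy in electronic energy between the minima at the two ends of the path at ωB97M-V/def2-TZVP//B3LYP-D3(BJ)/def2-SVP in the gas phase that comes to 30.5 kcal/mol.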